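Let's start with what you can read off the drawing. Here is the chloro member: `Cl[c:7]1o[cH:2][cH:6][cH:8]1.Clc1ccccc1[CH:9]=[O:5]>>Clc1ccccc1[C@H:9]1[C@:7]2(Cl)O[C@@H:2]([CH:6]=[CH:8]2)[O:5]1`. Two molecules meet, the furan `Cl[c:7]1[cH:8][cH:6][cH:2]o1` and the aldehyde `[O:5]=[CH:9]c1ccccc1Cl`. Which groups sit on the reacting atoms? C7 carries the chlorine, C2 on the other side of the ring oxygen carries a hydrogen, and C9 carries a hydrogen and a chlorophenyl ring. Two bonds form, C7-C9 and C2-O5, and a bridged ring system closes. C9-O5, C7-C8 and C2-C6 drop to single bonds, and C8-C6 rises to a double bond. At the transition state the reacting atoms form a ring of six atoms, endo in both members.

Now swap one group. In the ethyl member the furan is `CC[c:7]1[cH:8][cH:6][cH:2]o1`, with an ethyl group on C7 where the chlorine stood. The varied group sits directly on C7, one end of the new bond C7-C9.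

What would you expect from the structures alone? The forecaster reasoned that an ethyl group on C7 would make the ring a better nucleophile toward the aldehyde. It reasoned that this group would also stabilise the positive character developing on the furan. The forecaster argued that a chlorine on C7 would withdraw through the sigma framework and leave the furan a poorer donor. The forecaster expected the ethyl member to have the lower barrier, and it expected a gap of moderate size.

Unless something else is named, an energy here is an electronic energy at ωB97M-V/def2-TZVP on geometries from B3LYP-D3(BJ)/def2-SVP in the gas phase and a barrier is counted from the separated molecules. On the direction of the effect, the blind forecast that the ethyl member would have the lower barrier holds: the barrier in electronic energy above the separated molecules at ωB97M-V/def2-TZVP//B3LYP-D3(BJ)/def2-SVP in the gas phase for the chloro member, 23.6 kcal/mol, is higher than that for the ethyl member, 22.2 kcal/mol. The blind forecast of 2.0 kcal/mol for the gap by which the ethyl member would lie below the other, both barriers taken in electronic energy above the separated molecules at ωB97M-V/def2-TZVP//B3LYP-D3(BJ)/def2-SVP in the gas phase, came out 0.6 kcal/mol too large, which counts as a hit. Put as one figure from member to member, the barrier in electronic energy above the separated molecules at ωB97M-V/def2-TZVP//B3LYP-D3(BJ)/def2-SVP in the gas phase of the chloro member lies 1.4 kcal/mol above that of the ethyl member.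

Now look at each transition state. The bond to ask about is C7-C9, at the carbon carrying the varied group. The next one is C2-O5, across the ring. The bond orders are of Wiberg's kind, in the IAO basis, at B3LYP-D3(BJ)/def2-SVP. How long are these two bonds, how far has each come, and how evenly do they change? The two members are about the same in the C7-C9 distance, the C2-O5 distance, the mean share of their change in bond order that the two forming bonds have made and the synchronicity, all at the transition state. Where does the saddle point stand on the path? The transition state is central in both members. And where does the step end? The reaction energy in electronic energy between the separate, relaxed molecules of the two sides at ωB97M-V/def2-TZVP//B3LYP-D3(BJ)/def2-SVP in the gas phase for the ethyl member, 1.1 kcal/mol, and that for the chloro member, 1.0 kcal/mol, are about the same.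

One last comparison, for you to weigh: the barrier in electronic energy above the separated molecules at B3LYP-D3(BJ)/def2-SVP in the gas phase for the chloro member, 22.6 kcal/mol, is higher than that for the ethyl member, 21.4 kcal/mol.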